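The groups on the reacting atoms can be read off the reaction as drawn: `C[C@:5]1([CH:3]=O)[CH:9]=[CH:6][CH:7]=[C:2]1c1ccccc1Cl>>C[C:5]1=[C:2](c2ccccc2Cl)[CH:7]=[CH:6][C@@H:9]1[CH:3]=O`. On the left, C5 is a ring carbon with four carbon neighbours: a methyl group, the formyl carbon C3, and the ring carbons C9 and C2. C2, next to C5, bears an ortho-chlorophenyl group. C9, on the other side of C5, bears one hydrogen, and C6 and C7 each bear one hydrogen as well.

As drawn, from left to right, this step is a [1,5]-sigmatropic shift of an acyl group around a cyclopentadiene ring.

What are the two molecules? The reactant `C[C@:5]1([CH:3]=O)[CH:9]=[CH:6][CH:7]=[C:2]1c1ccccc1Cl` is a ring of five carbons in which C5 is the one saturated carbon. Its two ring double bonds lie between C9 and C6 and between C7 and C2. The product `C[C:5]1=[C:2](c2ccccc2Cl)[CH:7]=[CH:6][C@@H:9]1[CH:3]=O` is an isomer with a ring of five carbons as well, and its saturated carbon is C9, which bears the hydrogen and the formyl group. Its two ring double bonds lie between C5 and C2 and between C6 and C7. C5 is drawn as a stereocentre on the left, and C9 is drawn as one on the right.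

Which bonds form and which break? One bond of each kind is involved. C3-C9 forms and C3-C5 breaks, and the formyl group passes from C5 to the neighbouring ring carbon C9. Its carbon-oxygen double bond stands in both drawings.

What happens in the ring? C5-C2 rises to a double bond, and C6-C7 rises to a double bond. C9-C6 drops to a single bond, and C7-C2 drops to a single bond. The two ring double bonds have changed places, and the ring keeps its five carbons.

What stays where it was? The methyl group remains on C5, the ortho-chlorophenyl group on C2, and the hydrogen on C9. The new double bond between C5 and C2 therefore carries the methyl group at one end and the aryl group at the other.

How far have C3-C9 and C3-C5 come at the saddle point?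

At B3LYP-D3(BJ)/def2-SVP in the gas phase: electronic energies, counted from the minimum at the reactant end of the path; a bond's progress is the share made of its change in Wiberg bond order between the path's two ends. This step's barrier is 12.3 kcal/mol and its reaction energy -1.6 kcal/mol. At the saddle point C3-C9 measures 1.86 Å (bond order 0.45) and C3-C5 measures 1.87 Å (bond order 0.44). On the mean the two forming and breaking bonds have come 49% of their way at the saddle point; the 97 steps of its class computed alike show a median of 50%, eight of ten between 48% and 52%: this step lies at the lower edge of that span, within a point of its end. These steps split at their median reaction energy, -1.7 kcal/mol: the half with the lower reaction energies has its saddle points at a median of 49%, the other half at 50%: within a point of each other: in this class the two halves do not part; this step is of the half with the higher reaction energies. Beside two other classes computed alike, from the most downhill on, each with its median reaction energy and the median of how far the bonds have come at its saddle points: 44 steps of the kind a ring closure of an N-acyl nitrile imine to a 1,3,4-oxadiazole: -31.9 kcal/mol, 16%; 2,118 steps of the kind a Claisen-type [3,3]-sigmatropic rearrangement of an allyl vinyl or allyl aryl ether, sulfide or amine: -16.3 kcal/mol, 44%; this step's own class, 97 steps: -1.7 kcal/mol, 50%. A next step of this step's class has 2 points to allow for around the class's median: eight of ten or more of its steps keep within that. At the more reliable ωB97M-V/def2-TZVP the median reaction energy for the ring closure of an N-acyl nitrile imine to a 1,3,4-oxadiazole would be about -41 kcal/mol in place of -31.9 kcal/mol.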